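`CC(C)(C)/[CH:8]=[CH:4]/[CH2:2][SiH:7](C)C>>CC(C)(C)[C@H:8]([SiH:7](C)C)[CH:4]=[CH2:2]`

`CC/[CH:8]=[CH:4]/[CH2:2][SiH:7](C)C>>CC[C@H:8]([CH:4]=[CH2:2])[SiH:7](C)C`

As drawn, from left to right, either reaction is a 1,3-silyl shift of an allylsilane.

What stays the same in both reactions is the working part of the molecule. Each starting material is an open chain with a carbon-carbon double bond between C8 and C4, drawn trans, and a methylene carbon, C2, bonded to C4. C2 carries the silyl group: silicon Si7 with two methyl groups and one hydrogen on it. The bond changes are shared as well. Si7-C2 breaks and Si7-C8 forms, while C4-C8 drops to a single bond and C2-C4 rises to a double bond.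

The one thing changed is the group on C8. In the tert-butyl member it is a tert-butyl group, a carbon bearing three methyl groups; in the ethyl member it is an ethyl group. Either way the group sits directly on the atom that gains the bond to silicon, and its own bonds stay as drawn.

Each product has a terminal vinyl group, C4 doubly bonded to the methylene end C2, attached to C8. C8 now carries four different groups: hydrogen, the silyl group, the vinyl group and the tert-butyl or ethyl group. It is a stereocentre, drawn as one hand.

All barriers here are electronic energies in the gas phase; which barrier is the lower is said only for gaps over 1.0 kcal/mol; the zero of both barriers is the reactant at its lowest located minimum; no structure is optimised anew for either level: the geometries are those of B3LYP-D3(BJ)/def2-SVP.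

At B3LYP/def2-SVP the barrier is 55.0 kcal/mol for the tert-butyl member and 53.0 kcal/mol for the ethyl member: the ethyl member has the lower barrier, by 2.0 kcal/mol.

At B3LYP-D3(BJ)/def2-SVP one finds a barrier of 52.1 kcal/mol for the tert-butyl member and of 51.2 kcal/mol for the ethyl member; the gap, 0.9 kcal/mol, is too close to call.

Between B3LYP/def2-SVP and B3LYP-D3(BJ)/def2-SVP the two barriers move by -2.9 kcal/mol (the tert-butyl member) and -1.8 kcal/mol (the ethyl member): the gap (the ethyl member's barrier less the tert-butyl member's) goes from -2.0 kcal/mol to -0.9 kcal/mol and so moves by 1.1 kcal/mol.

For the 245 pairs counted in this class, which 186 reactions make up, a gap moves by 0.4 kcal/mol in the median where a barrier moves by 2.0 kcal/mol (sizes alone), and by 0.8 kcal/mol or less in eight pairs of ten; counted over the 158 pairs whose gap is called at B3LYP/def2-SVP: the same order at B3LYP-D3(BJ)/def2-SVP in 145, the other order in none, too close to call in 13; this pair is one of those counted.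

If a further pair of this class is in question, the gap at B3LYP-D3(BJ)/def2-SVP is usually found within 0.8 kcal/mol of the gap at B3LYP/def2-SVP; against a gap's 0.4 kcal/mol, a barrier's own median move is 2.0 kcal/mol: twice as much or more; these numbers are on the change of level alone, not on how true either level is.

This pair's gap moves by 1.1 kcal/mol, beyond the allowance of 0.8 kcal/mol; the pair's order, called at B3LYP/def2-SVP, comes too close to call at B3LYP-D3(BJ)/def2-SVP.

How often such an estimate holds was counted on some computed cases of the class; for further cases it may hold less often.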